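`O=[C:5](O)[NH:6][CH:2](O)[OH:9]`

What happens to C5-O9, N6-C5, C2-O9 and C2-N6 in `O=[C:5](O)[NH:6][CH:2](O)[OH:9]>>[H]/[N:6]=[CH:2]\O.O=[C:5](O)[OH:9]`? The bonds that change in this step: a carbon-oxygen bond forms, a carbon-nitrogen bond breaks, a carbon-oxygen bond breaks and a carbon-nitrogen single bond becomes a double bond; the members of its class, steps that start from one molecule, drawn from two public data sets and recomputed here, share this pattern. The class takes in which changing bonds share an atom and leaves out all else in a structure; in size the members go up to 10 non-hydrogen atoms.

What is the starting molecule? The reactant `O=[C:5](O)[NH:6][CH:2](O)[OH:9]` is a single molecule, a carbamic acid whose nitrogen carries a carbon with two hydroxyl groups. C5 is the acid carbon: it bears a doubly bound oxygen, a hydroxyl group and N6. N6 bears one hydrogen and links C5 to C2. C2 bears one hydrogen and two hydroxyl groups, and O9 is the oxygen of one of those groups.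

Which bonds break, and which form? N6-C5 breaks, and N6 is lost from C5. C2-O9 breaks, and O9 is lost from C2 with its hydrogen. C5-O9 forms in the same step, and C2-N6 rises to a double bond. At the saddle point C5, N6, C2 and O9 form a ring of four atoms.

What are the products? There are two molecules. The first, `[H]/[N:6]=[CH:2]\O`, is formimidic acid: its new bond is the double bond C2-N6, with one hydrogen on N6 and a hydrogen and a hydroxyl group on C2. The other, `O=[C:5](O)[OH:9]`, is carbonic acid: C5 now bears two hydroxyl groups, one of them O9, and its doubly bound oxygen.

In this class one molecule passes through the saddle point; its barriers here are measured from the minimum at the reactant end of the path, at B3LYP-D3(BJ)/def2-SVP, on that level's own geometries and harmonic frequencies, the gas ideal at 1 atm, 298.15 K. To reach a free energy of activation the electronic barrier is corrected for zero-point energy, for thermal enthalpy and, through minus the temperature times its change, for entropy. In electronic energy the barrier is 62.2 kcal/mol, in free energy 61.1 kcal/mol: this step's correction comes to -1.1 kcal/mol. Four in five of 134 counted steps of the class show a correction from -4.4 kcal/mol to -1.5 kcal/mol, median -2.9 kcal/mol; this step's correction lies over that range. On a further step of the class take 2.9 kcal/mol off the electronic barrier and keep a margin of 1.5 kcal/mol: that held in at least four of five counted steps. Tried on this step: 62.2 kcal/mol with 2.9 kcal/mol taken off comes to 59.3 kcal/mol; the calculation gives 61.1 kcal/mol: 1.8 kcal/mol off, outside the margin.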